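`[H]/[N:2]=[C:6](C(=C)C)\[C:1](N)=[CH:5]/[OH:9]`

Two bonds carry the step as drawn: N2-H9 forms and O9-H9 breaks. The starting structure is `[H]/[N:2]=[C:6](C(=C)C)\[C:1](N)=[CH:5]/[OH:9]`, in which O9 holds H9 and sits on C5, C5 is double-bonded to C1, C1 is joined to C6, and C6 is double-bonded to N2. The product is `C=C(C)/[C:6]([NH2:2])=[C:1](\N)[CH:5]=[O:9]`. Moving H9 from oxygen to nitrogen obliges the chain between them to rearrange. C5-O9 rises to a double bond. C1-C5 drops to a single bond. C6-C1 rises to a double bond. C6-N2 drops to a single bond. At the saddle point the reacting atoms N2, C6, C1, C5, O9 and H9 form a ring of six atoms.

So much can be read from the drawings. What has to be known next is the height of the saddle point, and a height means nothing until its convention is fixed. In what follows, barriers are counted from the minimum at the reactant end of the path; unless something else is named they are given in electronic energy, in the gas phase, at B3LYP-D3(BJ)/def2-SVP. How high is the climb at the level that found the geometries? The calculation gives a barrier of 16.9 kcal/mol in electronic energy above the minimum at the reactant end of the path at B3LYP-D3(BJ)/def2-SVP in the gas phase. And where does the path end? The calculation gives a reaction energy in electronic energy between the minima at the two ends of the path at B3LYP-D3(BJ)/def2-SVP in the gas phase that comes to -20.4 kcal/mol.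

A sceptic now asks how much of that number belongs to the molecule and how much to the level. Does the barrier move when the geometries are kept and only the level is exchanged? Take the nearest name to begin with. The single points give a barrier of 16.8 kcal/mol in electronic energy above the minimum at the reactant end of the path at B3LYP/def2-SVP//B3LYP-D3(BJ)/def2-SVP in the gas phase. Set against the starting value, going from B3LYP-D3(BJ)/def2-SVP to B3LYP/def2-SVP//B3LYP-D3(BJ)/def2-SVP, in electronic energy in the gas phase, moves the barrier, counted from the minimum at the reactant end of the path, by 0.1 kcal/mol, which counts as about the same. For the end of the path the same single points give a reaction energy in electronic energy between the minima at the two ends of the path at B3LYP/def2-SVP//B3LYP-D3(BJ)/def2-SVP in the gas phase that comes to -20.7 kcal/mol.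

Then comes the level whose name differs in both parts. What does it make of the same hydrogen transfer? Here the single points give a barrier of 22.8 kcal/mol in electronic energy above the minimum at the reactant end of the path at M06-2X/def2-TZVP//B3LYP-D3(BJ)/def2-SVP in the gas phase. For the two minima they give a reaction energy in electronic energy between the minima at the two ends of the path at M06-2X/def2-TZVP//B3LYP-D3(BJ)/def2-SVP in the gas phase that comes to -15.4 kcal/mol. As for the barrier, going from B3LYP-D3(BJ)/def2-SVP to M06-2X/def2-TZVP//B3LYP-D3(BJ)/def2-SVP, in electronic energy in the gas phase, raises the barrier, counted from the minimum at the reactant end of the path, by 5.9 kcal/mol.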